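Look at the step on the board: `c1ccc(cc1)-n1[c:8](c(cn1)/C=N/NC(Cn1c2c(cc(c(Cl)c2)Cl)nc1C1CCNCC1)=O)[Cl:1].C[NH:4]C>>[NH+:4](C)([c:8]1n(ncc1/C=N/NC(=O)Cn1c(nc2cc(c(cc12)Cl)Cl)C1CCNCC1)-c1ccccc1)C.[Cl-:1]`. The forecaster thought of charge on seeing these structures. It reasoned that the separation of charge would be paid for almost entirely by attraction within the ion pair and by whatever delocalisation the ring could offer, with nothing to screen it in the gas phase.

As drawn, the step is an attack of a neutral amine at a heteroaryl carbon that bears chlorine.

You can read the rest off the drawing. C8 is a ring carbon that bears Cl1, and N4 is the nitrogen of the dimethylamine. C8-N4 forms and C8-Cl1 breaks.

How hard should this be? The forecaster judged the ring a poor electrophile. It thought that the conjugated substituent next to C8 could accept only some negative charge. The forecaster reasoned that nitrogen addition and chloride departure would be coupled in a single displacement.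

What would that do to the two bonds? The forecaster reasoned that the nitrogen would need a substantial bond to C8 for its lone pair to push out chloride. C8-N4 should therefore look much like a finished bond at the transition state. C8-Cl1 should be clearly stretched, since the leaving chloride should carry much of the negative charge. And the barrier? The forecaster concluded that a poor electrophile and unscreened charge in the gas phase would both add to the barrier.

Turn now to the calculation. The origin of both geometries and energies is OrbMol v2 (a neural network potential). For what follows, gas-phase free energy (298 K, 1 atm, Grimme's treatment of low modes) is meant, measured from the complex of both partners.

What is the barrier? The calculation arrives at a barrier of 22.6 kcal/mol. The blind forecast of 38.0 kcal/mol for the barrier proved 15.4 kcal/mol too high. For the step as drawn, you get a reaction energy that comes to -8.8 kcal/mol between the minima at either end, where the products remain together as an ion pair. One conformer and arrangement of the partners was followed, and a lower one may exist.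

Next, the bonds and the charge. GFN2-xTB provided both the charges and the Wiberg bond orders. What do the two bonds look like at the transition state? The calculation assigns a C8-N4 bond order of 0.44 at the transition state and a C8-Cl1 bond order of 0.91. And the charge? The dimethylamine has given up electron density at the saddle point, and the substrate has taken up electron density at the saddle point.

Now the lengths. Beside C8-N4 measuring 1.44 Å at the end of the path, the calculation gives a C8-N4 distance of 1.86 Å in the transition state. The forecast of 1.70 Å for C8-N4 ended up 0.16 Å too short. Then comes the carbon-chlorine bond, with a C8-Cl1 distance of 1.70 Å at the reactant end of the path beside a C8-Cl1 separation of 1.80 Å at the saddle. The forecast of 2.30 Å for C8-Cl1 was 0.50 Å too long. The potential approximates ωB97M-V/def2-TZVPD. The energy of the saddle point was lowered by three tenths of a kcal/mol, a shift fitted to DFT on similar steps.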